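`O=c1o[cH:2][cH:4][c:5](-c2ccccc2)[cH:9]1.FC(F)(F)[C:8]#[CH:1]>>O=C1O[C@@H:2]2[CH:4]=[C:5](c3ccccc3)[C@H:9]1[C:8](C(F)(F)F)=[CH:1]2`

`O=c1o[cH:2][cH:4][c:5](-c2ccccc2)[cH:9]1.Cl[C:8]#[CH:1]>>O=C1O[C@H:2]2[CH:4]=[C:5](c3ccccc3)[C@@H:9]1[C:8](Cl)=[CH:1]2`

As drawn, from left to right, either reaction is a Diels-Alder reaction of a 2-pyrone with an alkyne.

The single change between the two: the trifluoromethyl member has a trifluoromethyl group on C8 of the alkyne, and the chloro member has a chlorine atom on that same C8. The rest of the drawing is shared. The pyrone is a six-membered ring of five carbons and one oxygen, with a carbonyl group beside the ring oxygen and a phenyl group on one ring carbon. Going round the ring from that oxygen, the labels run C2, C4, C5, C9, and then comes the carbonyl carbon; the phenyl group stands on C5. In the alkyne, C8 is triple-bonded to C1, and C1 carries a hydrogen.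

In both reactions, two bonds form, C9-C8 and C2-C1, and no bond breaks as drawn. C4-C2 drops to a single bond, C9-C5 drops to a single bond, and C5-C4 rises to a double bond. C8-C1 ends up as a double bond. C8 gains a bond, so the changed group stands directly on a reacting atom. Each product is a bicyclic lactone with C2 and C9 as bridgeheads, joined by three bridges: the ring oxygen with the carbonyl carbon, C4 with C5, and C1 with C8.

Which barrier is the lower is said only for gaps over 1.0 kcal/mol; a barrier means, for both members, the height above the separated molecules; the geometries come from B3LYP-D3(BJ)/def2-SVP for both levels; the barriers are given in electronic energy, in the gas phase.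

The trifluoromethyl member comes to a barrier of 15.1 kcal/mol at B3LYP-D3(BJ)/def2-SVP, the chloro member to one of 19.5 kcal/mol: the two lie 4.4 kcal/mol apart, and the trifluoromethyl member has the lower barrier.

At B3LYP-D3(BJ)/def2-TZVP, the trifluoromethyl member has a barrier of 19.3 kcal/mol and the chloro member one of 22.4 kcal/mol; between the two lies a gap of 3.1 kcal/mol, the trifluoromethyl member being the lower.

The trifluoromethyl member's barrier moves by +4.2 kcal/mol from B3LYP-D3(BJ)/def2-SVP to B3LYP-D3(BJ)/def2-TZVP, the chloro member's by +2.9 kcal/mol: the gap (the chloro member's barrier less the trifluoromethyl member's) goes from +4.4 kcal/mol to +3.1 kcal/mol and so moves by 1.3 kcal/mol.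

Over 533 counted pairs, made of 315 reactions of this class, a gap moves by 0.5 kcal/mol in the median where a barrier moves by 3.7 kcal/mol (sizes alone), and by 1.0 kcal/mol or less in eight pairs of ten; counted over the 344 pairs whose gap is called at B3LYP-D3(BJ)/def2-SVP: the same order at B3LYP-D3(BJ)/def2-TZVP in 296, the other order in none, too close to call in 48; this pair is one of those counted.

For a further pair of this class, the gap at B3LYP-D3(BJ)/def2-SVP carries over to B3LYP-D3(BJ)/def2-TZVP as it is, within 1.0 kcal/mol in eight cases of ten; the barriers themselves move at least twice as far: 3.7 kcal/mol in the median against 0.5 kcal/mol; these numbers leave aside how near either level comes to the truth.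

This pair's own move of the gap, 1.3 kcal/mol, lies beyond the 1.0 kcal/mol that covers eight cases of ten; the order of the two holds, with the trifluoromethyl member the lower at B3LYP-D3(BJ)/def2-SVP as at B3LYP-D3(BJ)/def2-TZVP.

How often such an estimate holds was counted on some computed cases of the class; for further cases it may hold less often.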